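`C[C:7]1(C)NC(O)(O)[C:5]1=O.[OH2:3]`

Four atoms carry all the change at the saddle point: C7, C5, O3 and H3, joined in a ring of four reacting atoms. I start there and read outward.

The ketone is `C[C:7]1(C)NC(O)(O)[C:5]1=O`. C7 bears two methyl groups and a nitrogen. C5 is the carbonyl carbon next to it. The partner is water, `[OH2:3]`. The product is `C[CH:7](C)NC(O)(O)[C:5](=O)[OH:3]`, an open chain.

Now the bonds, one by one. C7-C5 breaks, and the drawn ring of the ketone opens. O3-H3 breaks, and the water comes apart. C5-O3 forms, which turns C5 into the carbon of a carboxylic acid group. C7-H3 forms, which leaves C7 as the central carbon of an isopropyl group on nitrogen. Two bonds break and two bonds form, all in the same step. I commit to that.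

Next I need an energy, and a convention for it. Here the level is B3LYP-D3(BJ)/def2-SVP in the gas phase and the energies are given in electronic energy, unless something else is named; a barrier is counted from the separated molecules.

How high is the saddle point at the level where the geometries were optimised? The calculation finds a barrier of 45.8 kcal/mol in electronic energy above the separated molecules at B3LYP-D3(BJ)/def2-SVP in the gas phase.

What do the other levels give, as single points on those same optimised structures? I take them by name. I begin with the level that shares the geometry's basis set. This single point yields a barrier of 49.5 kcal/mol in electronic energy above the separated molecules at B3LYP/def2-SVP//B3LYP-D3(BJ)/def2-SVP in the gas phase. As for the shift, going from B3LYP-D3(BJ)/def2-SVP to B3LYP/def2-SVP//B3LYP-D3(BJ)/def2-SVP, in electronic energy in the gas phase, raises the barrier, counted from the separated molecules, by 3.7 kcal/mol.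

Then come the two levels with the other basis set. For the first of them the result is a barrier of 55.1 kcal/mol in electronic energy above the separated molecules at M06-2X/def2-TZVP//B3LYP-D3(BJ)/def2-SVP in the gas phase. Set against the geometry's own level, going from B3LYP-D3(BJ)/def2-SVP to M06-2X/def2-TZVP//B3LYP-D3(BJ)/def2-SVP, in electronic energy in the gas phase, raises the barrier, counted from the separated molecules, by 9.3 kcal/mol.

One level is left. It comes out with a barrier of 55.5 kcal/mol in electronic energy above the separated molecules at ωB97M-V/def2-TZVP//B3LYP-D3(BJ)/def2-SVP in the gas phase. For this last shift, going from B3LYP-D3(BJ)/def2-SVP to ωB97M-V/def2-TZVP//B3LYP-D3(BJ)/def2-SVP, in electronic energy in the gas phase, raises the barrier, counted from the separated molecules, by 9.7 kcal/mol.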